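Read from `CN(C)C(=O)[C:5]([O:6][CH2:7][C:1]#[CH:9])=[CH2:8]>>CN(C)C(=O)[C:5](=[O:6])[CH2:8][CH:9]=[C:1]=[CH2:7]`, the job is to make C8-C9 and break O6-C7. The step drawn here, read from left to right, is a propargyl Claisen-type [3,3]-sigmatropic rearrangement to an allene. On the left sits a vinyl ether. C5 carries the dimethylamide group through its carbonyl carbon, a double bond to the methylene end C8, and the ether oxygen O6. O6 leads on to the methylene carbon C7, and C7 is joined to C1, the inner carbon of a terminal alkyne whose outer carbon, C9, bears one hydrogen. On the right sits an allene joined to a ketone. C5 is the ketone carbon, right beside the amide carbonyl, and O6 is bonded to C5 alone. C8 is a methylene link between C5 and C9. C9, C1 and C7 make up the allene, with C1 at its centre, one hydrogen on C9 and a methylene end at C7. C5-O6 rises to a double bond, and C8-C5 drops to a single bond. C7-C1 rises to a double bond, and the triple bond C1-C9 drops to a double bond. At the transition state the reacting atoms C5, O6, C7, C1, C9 and C8 form a ring of six atoms. Both levels are run on one set of geometries, from B3LYP-D3(BJ)/def2-SVP; each reaction energy is taken between the reactant and the product, each at its lowest located minimum; the comparison is of electronic energies in the gas phase. From M06-2X/def2-TZVP to ωB97M-V/def2-TZVP this step's reaction energy goes from -22.8 kcal/mol to -25.6 kcal/mol: a shift of -2.8 kcal/mol. Among the 197 steps counted for this class, the same change of level shifts the reaction energy by -3.1 kcal/mol in the median, by -3.8 kcal/mol to -2.7 kcal/mol in eight of ten; among those counted, this step lies inside that span. On a further step of the class, take 3.1 kcal/mol off the value at M06-2X/def2-TZVP, and the result estimates that step's reaction energy at ωB97M-V/def2-TZVP, with a margin of 0.7 kcal/mol (how far that span reaches from its median); the margin tells how well the one level can stand in for the other in this class, not how accurate either is. Worked on this step, -22.8 kcal/mol less 3.1 kcal/mol makes -25.9 kcal/mol, where ωB97M-V/def2-TZVP gives -25.6 kcal/mol, a gap of 0.3 kcal/mol, inside the margin.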